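`CC(C)(C)[C:2]([C-:5](C#N)[N+:7](C1CC1)=[CH2:8])=[O:6]`

The reactant carries a tert-butyl group on the carbonyl carbon C2 and a cyano group on the neighbouring carbon C5, which bears the formal negative charge. C5 is also bonded to N7, the formally positive nitrogen. N7 holds a cyclopropyl group and a double bond to the methylene carbon C8. The change as drawn is `CC(C)(C)[C:2]([C-:5](C#N)[N+:7](C1CC1)=[CH2:8])=[O:6]>>CC(C)(C)[C:2]1=[C:5](C#N)[N:7](C2CC2)[CH2:8][O:6]1`.

As drawn, from left to right, this step is a ring closure of an acyl azomethine ylide to a 4-oxazoline.

The carbonyl oxygen O6 reaches the methylene carbon, and C8-O6 forms. C2-C5 rises to a double bond. C2-O6 drops to a single bond, and N7-C8 drops to a single bond. The product `CC(C)(C)C1=C(C#N)N(C2CC2)CO1` holds a five-membered ring. How high is the saddle point of this step? From which zero is its height counted? How far does the number move with the method?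

The height comes first, and it needs a convention. Here the level is ωB97M-V/def2-TZVP//B3LYP-D3(BJ)/def2-SVP in the gas phase, energies are told in electronic energy and a barrier is measured from the reactant at its lowest located minimum, save where something else is named. For this step, the calculation finds a 6.2 kcal/mol barrier at ωB97M-V/def2-TZVP//B3LYP-D3(BJ)/def2-SVP in the gas phase, in electronic energy, above the reactant at its lowest located minimum.

From where else can the count start? A single molecule reacts here, and its path has two ends of its own. Starting from the first of them, the step shows a 6.2 kcal/mol barrier at ωB97M-V/def2-TZVP//B3LYP-D3(BJ)/def2-SVP in the gas phase, in electronic energy, above the minimum at the reactant end of the path.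

Does the number stay put when the method changes and the structures do not? Keeping the structures of the saddle point and of the minima on both sides as B3LYP-D3(BJ)/def2-SVP gave them, the barrier in electronic energy above the reactant at its lowest located minimum in the gas phase is 7.8 kcal/mol at B3LYP-D3(BJ)/def2-SVP, 7.9 kcal/mol at B3LYP-D3(BJ)/def2-TZVP, 8.5 kcal/mol at M06-2X/6-31G(d), 6.7 kcal/mol at PBE0-D3(BJ)/def2-TZVP and 6.2 kcal/mol at ωB97M-V/def2-TZVP.

Each change of method can be taken on its own, always against the method that supplied the structures. In electronic energy in the gas phase, the change from B3LYP-D3(BJ)/def2-SVP to B3LYP-D3(BJ)/def2-TZVP//B3LYP-D3(BJ)/def2-SVP moves the barrier, counted from the reactant at its lowest located minimum, by 0.1 kcal/mol: the two values count as about the same. The next comparison concerns another functional: in electronic energy in the gas phase, the change from B3LYP-D3(BJ)/def2-SVP to M06-2X/6-31G(d)//B3LYP-D3(BJ)/def2-SVP moves the barrier, counted from the reactant at its lowest located minimum, by 0.7 kcal/mol: the two values count as about the same. The third comparison concerns yet another: in electronic energy in the gas phase, the change from B3LYP-D3(BJ)/def2-SVP to PBE0-D3(BJ)/def2-TZVP//B3LYP-D3(BJ)/def2-SVP lowers the barrier, counted from the reactant at its lowest located minimum, by 1.1 kcal/mol.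

Where does the step lead? The ring closure shows a -4.1 kcal/mol reaction energy at B3LYP-D3(BJ)/def2-SVP in the gas phase, in electronic energy, between the minima at the two ends of the path. The ring product comes with a -10.2 kcal/mol reaction energy at ωB97M-V/def2-TZVP//B3LYP-D3(BJ)/def2-SVP in the gas phase, in electronic energy, between the minima at the two ends of the path.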